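A: The forecaster had the structures, the bonds that change, the level and the medium in front of it; it had no number of the calculation. The step as drawn is `COC(=O)[N:1]=[S@:4](C)[CH2:6][CH:7]=[CH2:9]>>COC(=O)[N:1]([CH2:9][CH:7]=[CH2:6])[S:4]C`.

B: What can be read off those two structures?

A: The step drawn here, read from left to right, is a [2,3] rearrangement of an allyl sulfilimine to an N-allyl sulfenamide.

B: Take me through the atoms.

A: In the reactant, S4 carries a methyl group, the allyl chain through C6, and N1, which bears the methyl carbamate group. C6 is joined to C7, and C7 to the terminal C9. In the product, N1 holds three groups: the allyl chain through C9, the sulfur with its methyl group, and the carbamate carbonyl. C9-N1 forms and C6-S4 breaks. C7-C6 rises to a double bond and C9-C7 drops to a single bond.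

B: What did the forecaster make of that, with nothing but the drawing?

A: It reasoned that the ester on nitrogen would keep the nitrogen lone pair delocalized and the sulfur-nitrogen bond weak and polarized. The forecaster expected that bond to lose its partial double character easily. The forecaster thought that sulfur should release the allyl carbon readily because the carbon-sulfur bond would be long and weak. It reasoned that the nitrogen would attack C9 as a nucleophile. The forecaster concluded that these features should keep the barrier down.

B: And the position of the transition state?

A: The forecaster argued that a weak carbon-sulfur bond would give way to a normal carbon-nitrogen bond and a nitrogen-sulfur single bond. It concluded that the step should be clearly exothermic. The forecaster inferred that the transition state should lie early. It expected the breaking C6-S4 bond to be moderately stretched from its normal length and the forming C9-N1 bond to be still long.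

B: Then to the calculation. What convention do its energies follow?

A: What follows is electronic energy at ωB97M-V/def2-TZVP on geometries from B3LYP-D3(BJ)/def2-SVP in the gas phase wherever nothing else is named, with each barrier counted from the minimum at the reactant end of the path.

B: How high is the climb from the sulfilimine?

A: The calculation gives an 18.8 kcal/mol barrier in electronic energy above the minimum at the reactant end of the path at ωB97M-V/def2-TZVP//B3LYP-D3(BJ)/def2-SVP in the gas phase. The blind forecast of 19.0 kcal/mol for the barrier in electronic energy above the minimum at the reactant end of the path at ωB97M-V/def2-TZVP//B3LYP-D3(BJ)/def2-SVP in the gas phase lies 0.2 kcal/mol over the calculated value and counts as a hit.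

B: And what does the whole step come to?

A: The step comes out with a reaction energy of -23.1 kcal/mol in electronic energy between the minima at the two ends of the path at ωB97M-V/def2-TZVP//B3LYP-D3(BJ)/def2-SVP in the gas phase.

B: Take the bond that breaks.

A: The reactant has C6-S4 measuring 1.90 Å at the reactant end of the path, and the saddle point has C6-S4 measuring 2.30 Å at the transition state. The forecast of 2.45 Å for C6-S4 is 0.15 Å longer than the calculated value and counts as a hit.

B: And the bond that forms?

A: The product has C9-N1 measuring 1.47 Å at the product end of the path, and the optimised transition state has C9-N1 measuring 2.34 Å at the transition state. The forecast of 2.15 Å for C9-N1 is 0.19 Å shorter than the calculated value.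

B: Distances aside, what do bond orders and charges say?

A: Charges are IAO charges and bond orders are Wiberg bond orders in the IAO basis, at B3LYP-D3(BJ)/def2-SVP. The saddle point shows a bond order of 0.23 for C9-N1 at the transition state and a bond order of 0.48 for C6-S4. Along the allyl chain, the computed values are a bond order of 1.35 for C7-C6 and a bond order of 1.60 for C9-C7.

B: What about the two atoms that stay bonded to each other?

A: S4 carries 0.86 e on S4 at the reactant end of the path, then 0.64 e on S4 at the transition state. N1 carries -0.67 e on N1 at the reactant end of the path, then -0.58 e on N1 at the transition state.

B: How far along the way are the two bonds that form and break?

A: C9-N1 has covered 23% of the way to its product bond order, and C6-S4 has covered 41% of the way to its product bond order. C6-S4 is further along than C9-N1 at the transition state.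

B: And both bonds at once?

A: The two forming and breaking bonds have made 32% of their change in bond order on average at the transition state. That brings up the position of the transition state: the blind forecast that the transition state would be early holds: this is an early transition state.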